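The problem concerns a single rearrangement, `[H]/[N:4]=[C:9](/[C:7](C)=[C:6]=C)[CH2:5]C>>C=[C:6]([C:7](C)=[C:9]=[NH:4])[CH2:5]C`, in which an ethyl group changes its point of attachment on an unsaturated chain. How high is the barrier, and what are the lengths of C5-C6 and C5-C9 at the transition state? On the convention of the answer: the level is B3LYP-D3/TZVP in the gas phase and the energies are given in electronic energy, unless something else is named; a barrier is counted from the reactant as the data set optimised it on its own. The RGD1 data set reports no path followed from this saddle point at a DFT level; it assigned the saddle point to this reaction with a trained classifier; the energies, at B3LYP-D3/TZVP, are the set's own, and the bond orders and charges are ours, at B3LYP-D3(BJ)/def2-SVP on the set's geometries.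

The solution begins with the drawn structures. In the reactant `[H]/[N:4]=[C:9](\[CH2:5]C)[C:7](C)=[C:6]=C` the methylene carbon C5 of the ethyl group is bonded to the imine carbon C9, which also carries N4 by a double bond and C7 by a single bond. C7 bears a methyl group and is doubly bonded to C6, the central carbon of an allene. In the product `C=[C:6]([CH2:5]C)[C:7](C)=[C:9]=[NH:4]` the ethyl group is attached to C6. Between the two pictures C5-C9 breaks and C5-C6 forms. C9-C7 rises to a double bond, and C7-C6 drops to a single bond. Nitrogen keeps its hydrogen on both sides. The atoms C5, C9, C7 and C6 make up a ring of four atoms at the transition state, so the question is what it costs to hold a saturated carbon between two positions of a three-carbon unit.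

The forecaster reasoned that a shift of this kind is intrinsically difficult. It pictured a bridged arrangement in which the migrating carbon would be partly bonded to both C9 and C6, and it thought that much of the bonding of the migrating group would be given up there. The forecaster judged that the nitrogen lone pair could offer no help to such an arrangement, and that the methyl and ethyl groups would contribute next to nothing. The barrier was expected to lie in the range that the forecaster thought typical of thermal alkyl migrations. The forecaster argued that the trade of allene and imine for alkene and cumulated nitrogen unit should come out close to even, so that the two partial bonds should be nearly symmetric. It guessed that both would be well stretched, with the breaking bond expected to be somewhat the shorter.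

For the height of the saddle point the calculation gives a barrier of 79.5 kcal/mol in electronic energy at B3LYP-D3/TZVP in the gas phase (above the reactant as the data set optimised it on its own). On the barrier: the blind forecast of 48.0 kcal/mol for the barrier in electronic energy at B3LYP-D3/TZVP in the gas phase (above the reactant as the data set optimised it on its own) was 31.5 kcal/mol too low.

The balance of the two sides is the next question. The calculation gives a reaction energy in electronic energy at B3LYP-D3/TZVP in the gas phase (between the molecules of the two sides, each as the data set optimised it on its own) that comes to -2.9 kcal/mol. For the back reaction it gives a reverse barrier in electronic energy at B3LYP-D3/TZVP in the gas phase (above the product as the data set optimised it on its own) that comes to 82.4 kcal/mol.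

The geometry of the four-membered arrangement follows. According to the calculation, C5-C6 at the transition state, 2.10 Å, and C5-C9, 2.10 Å, are about the same. On the forming bond: the blind forecast of 2.15 Å for C5-C6 at the transition state was 0.05 Å too long, which counts as a hit. On the breaking bond: the forecast of 2.05 Å for C5-C9 was 0.05 Å too short, which counts as a hit.

What remains is how much bonding the migrating carbon retains at the saddle point. On the definitions: charges are IAO charges and bond orders are Wiberg bond orders in the IAO basis, at B3LYP-D3(BJ)/def2-SVP on the data set's geometries. The calculation gives a C5-C6 bond order of 0.43 at the transition state and a C5-C9 bond order of 0.42. On the share of change in each: C5-C6 has made 42% of its change in bond order, and C5-C9 has made 57% of its change in bond order. On the position: the saddle point is central. The chain that relays the shift shows a C9-C7 bond order of 1.30 at the transition state, a C7-C6 bond order of 1.46 and a C9-N4 bond order of 1.99. The charges at the three carbons of the changing sigma bonds come out as -0.32 e on C5, 0.22 e on C9 and 0.10 e on C6.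

The answer: a barrier of 79.5 kcal/mol in electronic energy at B3LYP-D3/TZVP in the gas phase (above the reactant as the data set optimised it on its own); C5-C6 at 2.10 Å and C5-C9 at 2.10 Å at the transition state.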